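`CC(=O)/[CH:2]=[CH:5]/[O:7][CH2:6]/[CH:3]=[CH:8]/C>>CC(=O)[C@H:2]([C@H:8](C)[CH:3]=[CH2:6])[CH:5]=[O:7]`

`C/[CH:8]=[CH:3]/[CH2:6][O:7]/[CH:5]=[CH:2]/C1CC1>>C[C@H:8]([CH:3]=[CH2:6])[C@@H:2](C1CC1)[CH:5]=[O:7]`

One class holds both reactions shown: taken from left to right as drawn, either one is a Claisen-type [3,3]-sigmatropic rearrangement of an allyl vinyl or allyl aryl ether, sulfide or amine.

The acetyl member and the cyclopropyl member share one labelled skeleton. On the left-hand side of each reaction stands an open-chain ether: O7 joins C5, an atom of the double bond between C2 and C5, to C6, the end of an allyl chain whose double bond lies between C3 and C8; C8 carries a methyl group. On the right-hand side of each stands an open-chain aldehyde with no ether oxygen: C5 and O7 form the aldehyde group on C2, and C3 and C6 form a terminal vinyl group on C8. The right-hand side has the new bond C2-C8, and the bond O7-C6 is gone. C5-O7 rises to a double bond, as does C6-C3, while C2-C5 drops to a single bond, as does C3-C8. The one group that is changed stands on C2: an acetyl group, attached through its carbonyl carbon, in the acetyl member, and a cyclopropyl group, attached through a ring carbon, in the cyclopropyl member. On the left-hand side this group sits on a carbon of the double bond, next to C5. On the right-hand side it sits on C2, an end of the new bond.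

What is compared throughout is the electronic reaction energy in the gas phase; a reaction energy is, for both members, the difference between the reactant and the product, each at its lowest located minimum, left-hand side subtracted from right-hand side; reactants and products keep the structures optimised at B3LYP-D3(BJ)/def2-SVP, at whichever level their energy is computed; which member has the lower, that is the more negative, reaction energy is said only for differences above 1.0 kcal/mol.

At M06-2X/def2-TZVP the acetyl member shows a reaction energy of -6.1 kcal/mol, the cyclopropyl member one of -12.8 kcal/mol; the cyclopropyl member's reaction energy is the lower of the two, by 6.7 kcal/mol.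

The acetyl member has a reaction energy of -9.0 kcal/mol at ωB97M-V/def2-TZVP, the cyclopropyl member one of -15.7 kcal/mol, so that the cyclopropyl member lies 6.7 kcal/mol lower.

Subtracting the acetyl member's reaction energy from the cyclopropyl member's gives the energy of a formal exchange: the cyclopropyl member's reaction forwards, the acetyl member's backwards.

The shifts from M06-2X/def2-TZVP to ωB97M-V/def2-TZVP are -2.9 kcal/mol (the acetyl member) and -2.9 kcal/mol (the cyclopropyl member); the difference is -6.7 kcal/mol both times: unchanged to the tenth.

For 1,459 pairs from 1,490 reactions of the class, one reaction energy shifts by 2.6 kcal/mol and a pair's difference by 0.3 kcal/mol (median sizes); in eight pairs out of ten the difference changes by 0.5 kcal/mol at most; 1,037 pairs can be ranked at M06-2X/def2-TZVP, and at ωB97M-V/def2-TZVP the ranking is unchanged in 982, reversed in none and lost, as too close, in 55; this pair is part of that count.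

In the case of one more pair from this class, estimate the difference at ωB97M-V/def2-TZVP by the one at M06-2X/def2-TZVP; eight times out of ten the two lie within 0.5 kcal/mol; in 982 of the 1,037 ranked pairs the lower member stays the same; one reaction energy alone shifts by 2.6 kcal/mol in the median, at least double the 0.3 kcal/mol of a difference; the counts compare one setting with the other and give no verdict on either level.

The rule holds exactly here: the difference is the same to the tenth at both settings; and the cyclopropyl member keeps the lower reaction energy from M06-2X/def2-TZVP to ωB97M-V/def2-TZVP.

How often such an estimate holds was counted on some computed cases of the class; for further cases it may hold less often.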